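Problem as set: take `CC(=O)[C@@H]1[NH:9][CH2:5]1>>CC(=O)[C@@H]1[NH2+:9][CH-:5]1`, at B3LYP-D3(BJ)/def2-SVP in gas phase. What is the barrier, as electronic energy counted from the minimum at the reactant end of the path? And what are the lengths of N9-H5 and C5-H5 at the transition state?

Start from the structures. The reactant `CC(=O)[C@H]1[CH2:5][NH:9]1` is an aziridine with an acetyl group on one ring carbon. The other ring carbon, C5, carries H5, and C5 is bonded directly to the ring nitrogen N9. C5-H5 breaks and N9-H5 forms, so the drawn product `CC(=O)[C@H]1[CH-:5][NH2+:9]1` has a formal negative charge on C5 and a formal positive charge on N9. The ring skeleton stays as drawn, and the reacting atoms make a ring of three.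

What would one expect without a computer? The forecaster reasoned that a hydrogen bridging two directly bonded atoms should be costly: an acute angle at the hydrogen, a carbon with no adjacent group to take up negative charge, and charge separation with no solvent around it. That should put the barrier beyond thermal reach. The forecaster also expected the breaking bond to be markedly stretched and the forming one already quite short.

Now the numbers this level gives. The saddle point shows N9-H5 at 1.17 Å and C5-H5 at 1.38 Å at the transition state, with a single imaginary frequency of 1210i cm-1. On the forming bond: the blind forecast of 1.30 Å for N9-H5 at the transition state came out 0.13 Å too long, which counts as a hit. On the breaking bond: the forecast of 1.40 Å for C5-H5 came out 0.02 Å too long, which counts as a hit. The climb comes out as a barrier of 69.0 kcal/mol in electronic energy above the minimum at the reactant end of the path. On the energy: the forecast of 62.0 kcal/mol for the barrier in electronic energy came out 7.0 kcal/mol too low.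

To sum up, the barrier is 69.0 kcal/mol in electronic energy, counted from the reactant, at B3LYP-D3(BJ)/def2-SVP in the gas phase. At the saddle point N9-H5 is 1.17 Å and C5-H5 is 1.38 Å.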